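Start from the drawing: `CC[N+:8](=[CH2:2])[O-:7].FC(F)[C:3]1=[CH:1]CCC1>>CC[N:8]1[CH2:2][C@@H:1]2CCC[C@:3]2(C(F)F)[O:7]1`. What sits on the reacting atoms? In `[CH2:2]=[N+:8]([O-:7])CC`, N8 carries an ethyl group and the formal positive charge, and it is bonded to the methylene end C2 and to O7, which has the formal negative charge. In `FC(F)[C:3]1=[CH:1]CCC1`, the double bond C1-C3 lies in a five-membered ring: C3 bears the difluoromethyl group, and its neighbour C1 bears one hydrogen. As drawn, from left to right, this step is a 1,3-dipolar cycloaddition of a nitrone to an alkene. The ring that holds the reacting double bond sits under the dipole's middle atom, and the group on that ring's reacting carbon points away from that atom.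

Two bonds form, C2-C1 and O7-C3. C2-N8 and C1-C3, drawn double, each drop to a single bond. What has to be known about the energy of this change? How high is the saddle point, and above what? If the geometries stay fixed and only the method for the energy is changed, what becomes of the number?

A height means nothing until its convention is stated. The setting, unless another is named: electronic energy, ωB97M-V/def2-TZVP//B3LYP-D3(BJ)/def2-SVP, the gas phase, with a barrier measured from the separated molecules. For this step, the calculation arrives at a 12.2 kcal/mol barrier at ωB97M-V/def2-TZVP//B3LYP-D3(BJ)/def2-SVP in the gas phase, in electronic energy, above the separated molecules.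

A careful reader asks next about the starting point. The same saddle point also carries an 18.7 kcal/mol barrier at ωB97M-V/def2-TZVP//B3LYP-D3(BJ)/def2-SVP in the gas phase, in electronic energy, above the complex of the two partners. How far apart do the two zeros lie? Counted from the complex of the two partners the barrier in electronic energy at B3LYP-D3(BJ)/def2-SVP in the gas phase is 9.9 kcal/mol higher than counted from the separated molecules. One caution: in a basis of this size each partner borrows the other's basis functions once the two are close, which lowers the complex and the transition state by a few kcal/mol against the separated molecules (basis-set superposition).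

Now return to the separated molecules and ask what the choice of method does to the same structures. With the saddle point and the minima on both sides kept as optimised at B3LYP-D3(BJ)/def2-SVP, the barrier in electronic energy above the separated molecules in the gas phase comes to 4.9 kcal/mol at B3LYP-D3(BJ)/def2-SVP, 12.3 kcal/mol at B3LYP-D3(BJ)/def2-TZVP, 13.5 kcal/mol at M06-2X/def2-TZVP, 3.7 kcal/mol at PBE0-D3(BJ)/def2-SVP and 12.2 kcal/mol at ωB97M-V/def2-TZVP. How large is each shift against the level that produced the geometries, and in which direction does it run? With B3LYP-D3(BJ)/def2-SVP as the reference, B3LYP-D3(BJ)/def2-TZVP//B3LYP-D3(BJ)/def2-SVP gives a barrier, counted from the separated molecules, that is 7.4 kcal/mol higher, in electronic energy in the gas phase. Beside that, with B3LYP-D3(BJ)/def2-SVP as the reference, M06-2X/def2-TZVP//B3LYP-D3(BJ)/def2-SVP gives a barrier, counted from the separated molecules, that is 8.6 kcal/mol higher, in electronic energy in the gas phase. In the third comparison, with B3LYP-D3(BJ)/def2-SVP as the reference, PBE0-D3(BJ)/def2-SVP//B3LYP-D3(BJ)/def2-SVP gives a barrier, counted from the separated molecules, that is 1.2 kcal/mol lower, in electronic energy in the gas phase.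

One question remains: where does the step lead? The path ends at `CC[N:8]1[CH2:2][C@@H:1]2CCC[C@:3]2(C(F)F)[O:7]1`, in which C2-C1 and O7-C3 are the new bonds. The step ends with a -28.5 kcal/mol reaction energy at ωB97M-V/def2-TZVP//B3LYP-D3(BJ)/def2-SVP in the gas phase, in electronic energy, between the minima at the two ends of the path. The same step shows a -23.1 kcal/mol reaction energy at B3LYP-D3(BJ)/def2-SVP in the gas phase, in electronic energy, between the minima at the two ends of the path.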